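Notes to self on this one: start from what the forecaster had. It could see the drawn structures, the list of bonds that change, the level and the medium. It could see no number from the calculation: no energy, no length, no bond order.

The step as drawn: `c1cc([C:7]2=[CH:6][C@@H:9]3O[C@H:3]2[CH:1]=[CH:4]3)co1>>o1[cH:3][cH:1][cH:4][cH:9]1.c1cc([C:7]#[CH:6])co1`. The step drawn here, read from left to right, is a retro-Diels-Alder loss of an alkyne from a 7-oxanorbornadiene to a furan.

Reading the left side atom by atom. C7 carries a furan ring and is double-bonded to C6, and C6 has only a hydrogen besides. C6 is joined to C9, and C7 is joined to C3. C3 and C9 are linked through the bridging oxygen, and also through the pair C1 and C4, which carry the other double bond of the bicycle. The carbon skeleton is a six-membered ring with an oxygen bridge across it. Two bonds break, C3-C7 and C9-C6, and no bond is marked as forming. C6-C7 ends up as the triple bond of the alkyne, which keeps its furan ring at C7 and its hydrogen at C6. C3, C1, C4, C9 and the oxygen are left as the five ring atoms of the other furan, where C3-C1 and C4-C9 gain double-bond character.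

From this the forecaster began with the barrier. The forecaster reasoned that the oxygen bridge weakens the two bonds that must break. It thought that adducts of this kind should be fragile toward cycloreversion. It concluded that the barrier should sit clearly beneath that of an all-carbon bicycle of this shape.

Then the asymmetry of the two ends. The forecaster reasoned that the furan ring on C7 can delocalize a developing radical or partial charge at that carbon. It expected C3-C7 to be stretched further at the transition state than C9-C6, and it wrote down a length for each.

For the position along the path, the forecaster pictured a transition state like that of the forward addition, with both bonds partly formed. It concluded that the transition state would be central between the bicycle and the separated fragments.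

Now the calculation, energies to begin with. Unless something else is named, an energy here is an electronic energy at ωB97M-V/def2-TZVP on geometries from B3LYP-D3(BJ)/def2-SVP in the gas phase, and a barrier is counted from the reactant at its lowest located minimum. Between the two sides of the step the calculation finds a reaction energy in electronic energy between the separate, relaxed molecules of the two sides at ωB97M-V/def2-TZVP//B3LYP-D3(BJ)/def2-SVP in the gas phase that comes to 14.5 kcal/mol. The climb itself comes out as a barrier in electronic energy above the reactant at its lowest located minimum at ωB97M-V/def2-TZVP//B3LYP-D3(BJ)/def2-SVP in the gas phase that comes to 42.6 kcal/mol. The blind forecast of 27.0 kcal/mol for the barrier in electronic energy above the reactant at its lowest located minimum at ωB97M-V/def2-TZVP//B3LYP-D3(BJ)/def2-SVP in the gas phase came out 15.6 kcal/mol too low.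

On to the structure at the top of that climb. The transition state has a single imaginary frequency of 522i cm-1, and the path has a single stage. C3-C7 makes up 42% of the stretching of the two breaking bonds in the imaginary mode, and C9-C6 makes up 58% of the stretching of the two breaking bonds in the imaginary mode.

Next, the two breaking bonds one at a time, reactant end and then transition state. Take C3-C7, the bond to the carbon bearing the furan ring. The optimised structures have C3-C7 measuring 1.56 Å at the reactant end of the path and C3-C7 measuring 2.28 Å at the transition state. The forecast of 2.30 Å for C3-C7 came out 0.02 Å too long, which counts as a hit.

The other bond is the one to the carbon bearing hydrogen. Here the structures show C9-C6 measuring 1.55 Å at the reactant end of the path, then C9-C6 measuring 2.03 Å at the transition state. The forecast of 2.12 Å for C9-C6 came out 0.09 Å too long, which counts as a hit.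

Lengths are one measure, and the electrons give another. By bond order is meant the Wiberg bond order in the IAO basis, by charge the IAO charge, at B3LYP-D3(BJ)/def2-SVP. The two breaking bonds carry a C3-C7 bond order of 0.33 at the transition state and a C9-C6 bond order of 0.46. Then come the bonds of the ring that ends up as the furan, with a C3-C1 bond order of 1.33, a C4-C9 bond order of 1.27 and a C1-C4 bond order of 1.55. The alkyne end shows a C6-C7 bond order of 2.35.

What remains is the look of the transition state, and for that the bond orders go onto a scale from one end of the step to the other. C3-C7 has covered 66% of the way to its product bond order, and C9-C6 has covered 53% of the way to its product bond order. On average the two breaking bonds stand at 59% of their change in bond order. As for its place between the two ends of the path, the blind forecast that the transition state would be central holds: the transition state is central.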